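I begin with what is drawn: `c1(F)ccc(N(C(=O)c2ncc(C#N)cc2)C[CH:8]=[CH2:4])[c:7]c1[C@]1(N=C(N)O[C@@H]2CCCC(F)([C@H]12)F)C>>NC1=N[C@@]([C@@H]2[C@@H](CCCC2(F)F)O1)(c1c(ccc2N(C(c3ccc(C#N)cn3)=O)C[CH:8][CH2:4][c:7]21)F)C`. In the reactant, C7 is the aryl carbon with the open valence. One ring neighbour of C7 bears the amide nitrogen. The other bears the quaternary carbon with its methyl group. That nitrogen also carries an allyl group and an acyl group with a cyano-bearing pyridine ring. C8 is the inner alkene carbon of the allyl group. C4 is its terminal methylene. I commit to the bond changes now. C4-C7 forms. C4-C8 drops to a single bond. In the product, C8 carries the unpaired electron.

What happens here is an attack of an aryl radical on an allyl group that closes a six-membered ring.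

What would one expect from these structures? The forecaster reasoned that an aryl radical would be very reactive because its unpaired electron would sit in an in-plane orbital with much s character. It argued that the new sigma bond would be stronger than the lost pi bond. It expected an early transition state with a long C4-C7 distance. The forecaster judged that attack at an unhindered terminal methylene would be favourable. It reasoned that the tether would add a penalty. Freezing rotors should add to the free energy barrier too.

Now I turn to the saddle point. I find a C4-C7 separation of 2.31 Å in the transition state. The guess of 2.28 Å for C4-C7 is 0.03 Å shorter than the calculated value. The drawn double bond comes next. I get a C4-C8 distance of 1.32 Å at the path's reactant end, a C4-C8 distance of 1.35 Å at the transition state and a C4-C8 distance of 1.49 Å at the path's product end.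

How high does the barrier lie? Barriers count from the starting minimum, as gas-phase free energy (298 K and 1 atm, low modes treated after Grimme). Both geometries and energies stem from OrbMol v2, a neural network potential. I arrive at a barrier that comes to 5.9 kcal/mol. The blind forecast of 9.0 kcal/mol for the barrier lies 3.1 kcal/mol over the calculated value. Where does the step come out? I note a reaction energy of -30.0 kcal/mol between the path's two minima. One starting conformer underlies the barrier. The potential imitates ωB97M-V/def2-TZVPD.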